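Let us put the step on the board: `[CH:6]#[N+:3][S-:7].COC[C:5](C(=O)OC)=[O:4]>>COC[C@:5]1(C(=O)OC)[CH:6]=[N:3][S:7][O:4]1`. C5 is a carbonyl carbon, and it carries an ester group and a methoxymethyl group. C6 bears a single hydrogen. N3 stands between C6 and S7, with a formal positive charge on N3 and a formal negative charge on S7. Two bonds must form, C6-C5 and S7-O4. C5-O4 drops to a single bond, and C6-N3 is drawn triple on the left and double on the right. The drawn product holds a five-membered ring of C5, C6, N3, S7 and O4.

As drawn, from left to right, this step is a 1,3-dipolar cycloaddition of a nitrile sulfide to a carbonyl group. This way round is one of two ways in which these two partners could add; calculation alone does not settle which way such partners take in an experiment.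

We have a saddle point and the minima on both sides, all optimised at B3LYP-D3(BJ)/def2-SVP. Every other level we use is a single point on those geometries. How high is the barrier to making these two bonds? And how far does that number differ from level to level? Unless something else is named, barriers are counted from the separated molecules and given in electronic energy, in the gas phase, at B3LYP-D3(BJ)/def2-SVP.

Let us take the shifts before the barriers. We begin with a level that differs from the geometry's own in its basis set alone: set against B3LYP-D3(BJ)/def2-SVP, B3LYP-D3(BJ)/6-31G(d)//B3LYP-D3(BJ)/def2-SVP moves the barrier, counted from the separated molecules, by 0.4 kcal/mol: the two values count as about the same; both barriers are in electronic energy in the gas phase. Next comes a level with the same basis set and another functional: set against B3LYP-D3(BJ)/def2-SVP, PBE0-D3(BJ)/def2-SVP//B3LYP-D3(BJ)/def2-SVP lowers the barrier, counted from the separated molecules, by 1.2 kcal/mol; both barriers are in electronic energy in the gas phase. Now we turn to a level that differs in both functional and basis set: set against B3LYP-D3(BJ)/def2-SVP, M06-2X/6-311+G(d,p)//B3LYP-D3(BJ)/def2-SVP raises the barrier, counted from the separated molecules, by 6.0 kcal/mol; both barriers are in electronic energy in the gas phase. The next level differs in both as well: set against B3LYP-D3(BJ)/def2-SVP, ωB97M-V/def2-TZVP//B3LYP-D3(BJ)/def2-SVP raises the barrier, counted from the separated molecules, by 5.0 kcal/mol; both barriers are in electronic energy in the gas phase. The last level differs in both too: set against B3LYP-D3(BJ)/def2-SVP, ωB97X-D/def2-TZVP//B3LYP-D3(BJ)/def2-SVP raises the barrier, counted from the separated molecules, by 7.3 kcal/mol; both barriers are in electronic energy in the gas phase.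

Now the barriers themselves, in the same order, starting from the geometry's own level. The calculation gives a 7.7 kcal/mol barrier at B3LYP-D3(BJ)/def2-SVP in the gas phase, in electronic energy, above the separated molecules. Then we write down an 8.1 kcal/mol barrier at B3LYP-D3(BJ)/6-31G(d)//B3LYP-D3(BJ)/def2-SVP in the gas phase, in electronic energy, above the separated molecules, and beside it a 6.5 kcal/mol barrier at PBE0-D3(BJ)/def2-SVP//B3LYP-D3(BJ)/def2-SVP in the gas phase, in electronic energy, above the separated molecules. The board then takes a 13.7 kcal/mol barrier at M06-2X/6-311+G(d,p)//B3LYP-D3(BJ)/def2-SVP in the gas phase, in electronic energy, above the separated molecules. Last we have a 12.7 kcal/mol barrier at ωB97M-V/def2-TZVP//B3LYP-D3(BJ)/def2-SVP in the gas phase, in electronic energy, above the separated molecules, and then a 15.0 kcal/mol barrier at ωB97X-D/def2-TZVP//B3LYP-D3(BJ)/def2-SVP in the gas phase, in electronic energy, above the separated molecules.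

What about the two ends of the path, the separated molecules and the ring? We keep the same order of levels. For the geometry's own level we note a -20.3 kcal/mol reaction energy at B3LYP-D3(BJ)/def2-SVP in the gas phase, in electronic energy, between the separate, relaxed molecules of the two sides. Next to that stands a -21.8 kcal/mol reaction energy at B3LYP-D3(BJ)/6-31G(d)//B3LYP-D3(BJ)/def2-SVP in the gas phase, in electronic energy, between the separate, relaxed molecules of the two sides, and then a -27.1 kcal/mol reaction energy at PBE0-D3(BJ)/def2-SVP//B3LYP-D3(BJ)/def2-SVP in the gas phase, in electronic energy, between the separate, relaxed molecules of the two sides. We add a -22.2 kcal/mol reaction energy at M06-2X/6-311+G(d,p)//B3LYP-D3(BJ)/def2-SVP in the gas phase, in electronic energy, between the separate, relaxed molecules of the two sides. The column closes with a -30.0 kcal/mol reaction energy at ωB97M-V/def2-TZVP//B3LYP-D3(BJ)/def2-SVP in the gas phase, in electronic energy, between the separate, relaxed molecules of the two sides, and then a -24.9 kcal/mol reaction energy at ωB97X-D/def2-TZVP//B3LYP-D3(BJ)/def2-SVP in the gas phase, in electronic energy, between the separate, relaxed molecules of the two sides.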